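`COc1ccc([C:9]([N-:5][N+:6]#[C:7]C)=[O:8])cc1`

The bonds to be made and changed here are C7-O8, N5-C9, C7-N6 and C9-O8, in the reaction `COc1ccc([C:9]([N-:5][N+:6]#[C:7]C)=[O:8])cc1>>COc1ccc(-[c:9]2[n:5][n:6][c:7](C)[o:8]2)cc1`. As drawn, from left to right, this step is a ring closure of an N-acyl nitrile imine to a 1,3,4-oxadiazole.

The reactant `C[C:7]#[N+:6][N-:5][C:9](=[O:8])c1ccc(OC)cc1` is an open chain whose reacting atoms run from C7 through N6, N5 and C9 to O8. C7 carries a methyl group and is joined to N6 by a triple bond. N6 bears a formal positive charge and its neighbour N5 a formal negative charge. N5 is joined to C9 by a single bond. C9 is a carbonyl carbon: it holds O8 by a double bond and also carries a benzene ring, on which a methoxy group stands para to C9. O8 has C9 as its sole neighbour, and C7 has two neighbours, the methyl carbon and N6.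

One bond forms, C7-O8, and it joins the two ends of the chain. Nothing breaks as drawn: each remaining change is one of bond order. C7-N6 goes from a triple bond to a double bond. N5-C9 rises to a double bond. C9-O8 drops to a single bond. N5 and N6 stay joined, no hydrogen shifts and no atom leaves, so reactant and product are isomers.

The product `COc1ccc(-[c:9]2[n:5][n:6][c:7](C)[o:8]2)cc1` holds a new five-membered ring, in which the two nitrogens stand side by side and the oxygen lies between the two carbons. C7 now bears the methyl group and C9 the methoxy-substituted benzene ring, and the formal charges are gone.

The geometries come from B3LYP-D3(BJ)/def2-SVP; the barriers, electronic energies in the gas phase, count from the reactant at its lowest located minimum. This step's barrier is 8.2 kcal/mol at M06-2X/def2-TZVP and 5.0 kcal/mol at ωB97M-V/def2-TZVP: it moves by -3.2 kcal/mol. The 97 steps of its class computed alike show -3.2 kcal/mol in the median for that change, eight of ten between -3.4 kcal/mol and -3.1 kcal/mol: this step lies inside that span. The barrier at M06-2X/def2-TZVP with the class's median added came within 0.2 kcal/mol of the barrier at ωB97M-V/def2-TZVP in eight of ten or more of these steps: allow for as much on a next step of the class. For this step the sum is 5.0 kcal/mol and the barrier at ωB97M-V/def2-TZVP 5.0 kcal/mol: 0.0 kcal/mol apart, within the allowance; with nothing added the two barriers lie 3.2 kcal/mol apart; this step is itself among the 97 steps counted.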